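Which bonds have to be made and which broken in `CC/[CH:5]=[N+:7](/C)[CH2-:6].CS[C:8]#[CH:2]>>CC[C@@H:5]1[N:7](C)[CH2:6][CH:2]=[C:8]1SC`?

C5-C8 and C6-C2 have to be made, and no bond has to be broken outright. As drawn, from left to right, this step is a 1,3-dipolar cycloaddition of an azomethine ylide to an alkyne.

Take the left side. The azomethine ylide, `[CH2-:6]/[N+:7](C)=[CH:5]\CC`, is a chain of three atoms: C5, N7 and C6. C5 carries an ethyl group and one hydrogen and is double-bonded to N7. N7 carries a methyl group and a formal positive charge. C6 is a methylene end with a formal negative charge. The alkyne, `[CH:2]#[C:8]SC`, has a methylthio group on C8 and one hydrogen on C2.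

On the right side stands one neutral molecule, `CC[C@H:5]1[C:8](SC)=[CH:2][CH2:6][N:7]1C`, a five-membered ring of C5, N7, C6, C2 and C8. The new bond C5-C8 joins the carbon with the ethyl group to the carbon with the sulfur. The new bond C6-C2 joins the methylene end to the alkyne carbon with the hydrogen. C5-N7 drops to a single bond. C8-C2, triple on the left, is a double bond in the ring. C5 now bears four different groups and is a stereocentre, with its configuration as drawn.

The comparison is of electronic energies in the gas phase; by reaction energy is meant the difference between the separate, relaxed molecules of the two sides; one set of geometries, optimised at B3LYP-D3(BJ)/def2-SVP, serves both levels. At B3LYP-D3(BJ)/def2-SVP this step's reaction energy is -88.8 kcal/mol; at B3LYP-D3(BJ)/def2-TZVP it is -79.7 kcal/mol: a shift of +9.1 kcal/mol. In this class, with 482 steps counted, the shift has its median at +7.2 kcal/mol; +5.8 kcal/mol to +8.2 kcal/mol holds eight of ten; this step, one of those counted, lies over that span. As to a further step of the class, add 7.2 kcal/mol to the value at B3LYP-D3(BJ)/def2-SVP, and the result estimates its reaction energy at B3LYP-D3(BJ)/def2-TZVP, usually to within 1.4 kcal/mol, that span's farthest reach from its median; the margin tells how well the one level can stand in for the other in this class, not how accurate either is. On this step: -88.8 kcal/mol plus 7.2 kcal/mol gives -81.6 kcal/mol; the calculation at B3LYP-D3(BJ)/def2-TZVP has -79.7 kcal/mol, a gap of 1.9 kcal/mol, outside the margin.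

How often such an estimate holds was counted on some computed cases of the class; for further cases it may hold less often.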